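Look at `O=[C:5]1[O:7][CH2:6][NH:8]1` as it is drawn. You see a ring of four atoms: the carbonyl carbon C5, the ring oxygen O7, the methylene carbon C6 and the nitrogen N8, which carries one hydrogen. C5 also bears an oxygen outside the ring, joined to it by a double bond. What stands on C6? Two hydrogens, and beside them its ring neighbours O7 and N8.

Now look at the products, `[O:7]=[CH2:6]` and `O=[C:5]=[NH:8]`. Which bonds must change to get there? C6-N8 breaks and C5-O7 breaks, and the ring falls into two pieces. C6-O7 rises to a double bond, and N8-C5 rises to a double bond. The whole step reads `O=[C:5]1[O:7][CH2:6][NH:8]1>>[O:7]=[CH2:6].O=[C:5]=[NH:8]`. At the saddle point the reacting atoms form a ring of four atoms.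

Where do the geometries come from? The saddle point and the minima on both sides of it were optimised at B3LYP-D3(BJ)/def2-SVP in the gas phase; every other level here is a single point on those structures. That leaves you with questions. How high is the barrier for splitting this ring? And what does the number do when you take it at each of the two other levels?

Before any energy, the convention: unless something else is named, an energy here is an electronic energy at B3LYP-D3(BJ)/def2-SVP in the gas phase, and a barrier is counted from the minimum at the reactant end of the path.

Take the shifts one level at a time. For the level that shares the basis set, set against B3LYP-D3(BJ)/def2-SVP, B3LYP/def2-SVP//B3LYP-D3(BJ)/def2-SVP moves the barrier, counted from the minimum at the reactant end of the path, by 0.3 kcal/mol, which counts as about the same, both in electronic energy in the gas phase. For the remaining level, set against B3LYP-D3(BJ)/def2-SVP, ωB97M-V/def2-TZVP//B3LYP-D3(BJ)/def2-SVP raises the barrier, counted from the minimum at the reactant end of the path, by 1.3 kcal/mol, both in electronic energy in the gas phase.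

Now the barriers themselves, in the same order of levels. For this ring opening, the barrier in electronic energy above the minimum at the reactant end of the path in the gas phase, always with the saddle point and the minima on both sides as optimised at B3LYP-D3(BJ)/def2-SVP, comes to 41.4 kcal/mol at B3LYP-D3(BJ)/def2-SVP, 41.6 kcal/mol at B3LYP/def2-SVP and 42.6 kcal/mol at ωB97M-V/def2-TZVP.

And how do the two ends of the path stand to each other? At the geometry's own level the calculation finds a reaction energy of 9.8 kcal/mol in electronic energy between the minima at the two ends of the path at B3LYP-D3(BJ)/def2-SVP in the gas phase. The next level yields a reaction energy of 9.2 kcal/mol in electronic energy between the minima at the two ends of the path at B3LYP/def2-SVP//B3LYP-D3(BJ)/def2-SVP in the gas phase. The remaining level comes to a reaction energy of 10.8 kcal/mol in electronic energy between the minima at the two ends of the path at ωB97M-V/def2-TZVP//B3LYP-D3(BJ)/def2-SVP in the gas phase.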